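Take the drawing first: `Fc1ccccc1[C:3]#[N+:5][S-:7].C[C:9](C=O)=[CH2:1]>>C[C@@:9]1(C=O)[C:3](c2ccccc2F)=[N:5][S:7][CH2:1]1`. On the left, C3 carries a phenyl ring with a fluorine on its ortho carbon, and C9 carries a methyl group and an aldehyde group. As drawn, from left to right, this step is a 1,3-dipolar cycloaddition of a nitrile sulfide to an alkene.

The nitrile sulfide `Fc1ccccc1[C:3]#[N+:5][S-:7]` has a chain of three atoms, C3, N5 and S7, with a triple bond from C3 to N5, a formal plus charge on N5 and a formal minus charge on S7. The alkene `[CH2:1]=[C:9](C)C=O` has its double bond between C9 and C1. C1 is a methylene end with two hydrogens, and C9 has no hydrogen at all. The product `C[C@]1(C=O)CSN=C1c1ccccc1F` holds every atom of both reactants, one molecule of each, and it has a five-membered ring made of three carbons, a nitrogen and a sulfur.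

Two bonds form, C3-C9 and S7-C1. The new bond C3-C9 ties the carbon bearing the aryl ring to the carbon bearing the methyl and aldehyde groups. The new bond S7-C1 ties the sulfur to the methylene end. No bond breaks outright. C9-C1 drops to a single bond, and C3-N5 goes from a triple bond to a double bond. N5 and S7 carry no formal charge in the product. C9 ends up as a ring carbon with four carbon neighbours: C3, C1, the methyl carbon and the aldehyde carbon. It is drawn as a stereocentre with a defined configuration.

The geometries come from B3LYP-D3(BJ)/def2-SVP and stay the same at both levels; electronic energies in the gas phase are used throughout; by reaction energy is meant the difference between the separate, relaxed molecules of the two sides. This step's reaction energy is -39.0 kcal/mol at M06-2X/def2-TZVP and -45.2 kcal/mol at ωB97M-V/def2-TZVP; that is a shift of -6.2 kcal/mol. For this class (792 counted steps), shifts run from -6.6 kcal/mol to -5.3 kcal/mol in eight cases of ten, with a median of -6.0 kcal/mol; this step, one of those counted, lies inside that span. On a further step of the class, take 6.0 kcal/mol off its reaction energy at M06-2X/def2-TZVP to estimate the one at ωB97M-V/def2-TZVP, with a margin of 0.7 kcal/mol (how far the span above reaches from its median); what the margin covers is the shift's spread among the counted steps, not the error of either level. For this step the rule yields -39.0 kcal/mol less 6.0 kcal/mol, that is -45.0 kcal/mol, where ωB97M-V/def2-TZVP gives -45.2 kcal/mol; the difference, 0.2 kcal/mol, is inside the margin.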